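In `Cl[C:9]([CH:6]=[CH2:4])=[CH2:2].C1CC[C:1](=[S:8])CC1>>Cl[C:9]1=[CH:6][CH2:4][S:8][C:1]2(CCCCC2)[CH2:2]1`, a chlorine atom sits on C9, directly next to the reacting methylene end C2, and the other reacting methylene end, C4, is bonded to C6, which bears one hydrogen. The step drawn here, read from left to right, is a hetero-Diels-Alder reaction of a diene with a thiocarbonyl compound. On the left, the diene is a chain of four carbons with one chlorine, in which the double bonds C2-C9 and C6-C4 are joined by the single bond C9-C6. Its partner is cyclohexanethione: C1 is a member of a saturated six-membered carbon ring, has a methylene neighbour on each side within that ring, and carries a double bond to S8, which bears no other group. The right side is one molecule with a new six-membered ring, made up of C9, C6, C4, S8, C1 and C2. Two bonds form: C2-C1 is a new bond between carbons, and C4-S8 is a new bond between carbon and sulfur. C2-C9 drops to a single bond, C6-C4 drops to a single bond, and C1-S8 drops to a single bond, while C9-C6 rises to a double bond. No pair of atoms bonded on the left is separated on the right. C1 belongs to both rings of the product.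
The two levels differ in how the energy is computed, not in the structures: the geometries are those of B3LYP-D3(BJ)/def2-SVP; each reaction energy is taken between the separate, relaxed molecules of the two sides; the energies are electronic, in the gas phase. This step's reaction energy reads -29.2 kcal/mol at B3LYP/def2-SVP and -39.9 kcal/mol at B3LYP-D3(BJ)/def2-SVP: the reaction energy shifts by -10.7 kcal/mol. Within the class, over 160 counted steps, the median shift is -11.5 kcal/mol and eight of ten fall between -14.2 kcal/mol and -7.9 kcal/mol; among those counted, this step lies inside that span. For a further step in this class, take 11.5 kcal/mol off the value at B3LYP/def2-SVP, and the result estimates that step's reaction energy at B3LYP-D3(BJ)/def2-SVP, give or take 3.6 kcal/mol (how far that span reaches from its median); the margin is on the shift between the two levels alone, not on how accurate either level is. On this step: -29.2 kcal/mol less 11.5 kcal/mol gives -40.7 kcal/mol; the value computed at B3LYP-D3(BJ)/def2-SVP is -39.9 kcal/mol, a gap of 0.8 kcal/mol, inside the margin; the rule aside, 10.7 kcal/mol separates the value at B3LYP/def2-SVP from the value at B3LYP-D3(BJ)/def2-SVP.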